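Bonds to make and break in `CC(C)(C)C[CH:7]=[O+:3][BH3-:1]>>CC(C)(C)C[CH2:7][O:3][BH2:1]`: H1-C7 has to form and B1-H1 has to break. As drawn, from left to right, this step is a hydride shift from boron to carbon in the Lewis adduct of a borane and a carbonyl compound.

Notes to self on the reactant, `CC(C)(C)C[CH:7]=[O+:3][BH3-:1]`. The carbonyl carbon is C7: it carries one hydrogen, is drawn double to O3, and has one methylene group as its third neighbour. That methylene links C7 to a quaternary carbon with three methyl groups, so the chain on C7 is a tert-butyl group on a methylene. These carbons carry no labels, and none of their bonds is among those that change. O3 has two neighbours, C7 and B1, and a formal plus charge. B1 has a formal minus charge and four neighbours: O3, H1 and two further hydrogens without labels. Those two hydrogens stay on B1 on both sides of the arrow. H1 starts on B1 and ends on C7, and B1 and C7 are both joined to O3. Neither drawn molecule has a ring.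

Now the product, `CC(C)(C)C[CH2:7][O:3][BH2:1]`. New in it is the H1-C7 bond, and C7 now bears two hydrogens. C7-O3 drops to a single bond. O3 and B1 are neutral as drawn, O3 sits between C7 and B1, and B1 bears two hydrogens and O3, which makes three neighbours. B1-O3 is drawn as a single bond on both sides.

Both barriers are electronic energies in the gas phase, counted from the reactant at its lowest located minimum, on geometries from B3LYP-D3(BJ)/def2-SVP. This step's barrier reads 16.9 kcal/mol at B3LYP/def2-SVP and 16.3 kcal/mol at B3LYP-D3(BJ)/def2-SVP, a move by -0.6 kcal/mol. Among the 120 steps of its class computed alike the median move is -1.0 kcal/mol; between -1.9 kcal/mol and -0.5 kcal/mol lie eight of ten: this step lies inside that span. For a next step of this class computed alike: add the class's median to the barrier at B3LYP/def2-SVP and allow for 0.9 kcal/mol: in eight of ten or more of these steps the sum lay that near the barrier at B3LYP-D3(BJ)/def2-SVP. For this step too the sum came within the allowance: 15.9 kcal/mol, 0.4 kcal/mol from its barrier at B3LYP-D3(BJ)/def2-SVP; taken as it is, the barrier at B3LYP/def2-SVP misses that at B3LYP-D3(BJ)/def2-SVP by 0.6 kcal/mol; this step is itself among the 120 steps counted.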